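What happens to the atoms in this step, and what margin do I keep on a further step of its class?

Start from the drawing, `COB(OC)[C:6]1=[CH:10][C@@:8]2(C)[N:5]=[N:3][C@@H:1]1[N:7]=[N:11]2>>COB(OC)[c:6]1[cH:1][n:3][n:5][c:8](C)[cH:10]1.[N:7]#[N:11]`: C8 carries a methyl group, C1 a hydrogen, and C6, the neighbour of C1, a boron atom with two methoxy groups. C10, the neighbour of C8, carries a hydrogen.

The step drawn here, read from left to right, is a retro-Diels-Alder loss of dinitrogen from the bicyclic adduct of an azine and an alkyne.

The reactant `COB(OC)[C:6]1=[CH:10][C@:8]2(C)[N:11]=[N:7][C@H:1]1[N:3]=[N:5]2` is a bicycle with C1 and C8 as its bridgeheads, joined by three bridges of two atoms each: C6 and C10, N3 and N5, N7 and N11, every pair drawn with a double bond. The two bonds that break are C1-N7 and C8-N11, and the drawing shows no new bond between atoms that were unlinked in the reactant. With these two bonds gone, the bridge of N7 and N11 leaves as `[N:7]#[N:11]`, dinitrogen, and N11-N7 rises to a triple bond. The remaining atoms make up `COB(OC)[c:6]1[cH:1][n:3][n:5][c:8](C)[cH:10]1`, a six-membered ring holding two adjacent nitrogen atoms. In that ring, C8-N5, C8-C10, C1-N3 and C1-C6 gain double-bond character.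

The geometries come from B3LYP-D3(BJ)/def2-SVP and stay the same at both levels; the energies are electronic, in the gas phase; by reaction energy is meant the difference between the separate, relaxed molecules of the two sides. The reaction energy of this step is -60.8 kcal/mol at B3LYP/def2-SVP, -55.6 kcal/mol at B3LYP-D3(BJ)/def2-SVP; the shift is +5.2 kcal/mol. For this class (44 counted steps), the median shift is +5.1 kcal/mol, with eight of ten between +5.0 kcal/mol and +5.3 kcal/mol; among those counted, this step lies inside that span. For a further step in this class, the estimate of the reaction energy at B3LYP-D3(BJ)/def2-SVP is the value at B3LYP/def2-SVP plus 5.1 kcal/mol, give or take 0.2 kcal/mol (how far the span above reaches from its median); it is the shift's spread that the margin measures: how near either level comes to the true value is another matter. On this step: -60.8 kcal/mol plus 5.1 kcal/mol gives -55.7 kcal/mol, where B3LYP-D3(BJ)/def2-SVP gives -55.6 kcal/mol; the difference, 0.1 kcal/mol, is inside the margin.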